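On seeing the structures, a forecaster would look first to the sulfur of one molecule and to the carbon that bears bromine in the other. The step as drawn is `C[S:7]Cc1cccc(Cl)c1.C#C[CH2:8][Br:9]>>C#C[CH2:8][S@+:7](C)Cc1cccc(Cl)c1.[Br-:9]`. The step drawn here, read from left to right, is a bimolecular alkylation of a sulfide by an alkyl halide to a sulfonium salt. Partner A is `C[S:7]Cc1cccc(Cl)c1`, which bears S7, and partner B is `C#C[CH2:8][Br:9]`, which bears C8 and Br9. In the drawing S7 carries a methyl group and a benzyl group whose ring bears a chlorine meta to the side chain, and C8 is a methylene end between the alkyne and Br9. S7-C8 forms and C8-Br9 breaks.

What can be said from that alone? The forecaster reasoned that the sulfur lone pair should attack C8 and drive out bromide. The forecaster thought sulfur a soft, polarizable nucleophile that should pair well with a soft carbon-bromine electrophile. The forecaster judged the chlorine too remote to affect that lone pair much. The forecaster expected the neighbouring alkyne to conjugate with C8 in the trigonal transition state and to lower the barrier relative to a simple primary bromide. Bromide was expected to be an excellent leaving group. From these points the forecaster concluded on one figure for the barrier in enthalpy above the separated molecules. The forecaster guessed one and the same length for S7-C8 and for C8-Br9 at the transition state. The forecaster pictured neutral sulfur attacking neutral carbon and expected a fairly balanced geometry from that. The forecaster concluded that the transition state should be central.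

Now each of these has to be tested, and the sceptic starts with what can be pinned down. Which pairing of frontier orbitals lies closer? That question needs four levels. The calculation places the HOMO of partner A at -6.4 eV at B3LYP-D3(BJ)/ma-def2-SVP (with p functions on hydrogen) and the LUMO of partner B at -1.5 eV at B3LYP-D3(BJ)/ma-def2-SVP (with p functions on hydrogen). For the opposite pairing it has the HOMO of partner B at -7.8 eV at B3LYP-D3(BJ)/ma-def2-SVP (with p functions on hydrogen) and the LUMO of partner A at -1.0 eV at B3LYP-D3(BJ)/ma-def2-SVP (with p functions on hydrogen). The gap from the HOMO of partner B to the LUMO of partner A at B3LYP-D3(BJ)/ma-def2-SVP (with p functions on hydrogen), 6.8 eV, is larger than the gap from the HOMO of partner A to the LUMO of partner B at B3LYP-D3(BJ)/ma-def2-SVP (with p functions on hydrogen), 4.8 eV.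

What do the changing bonds measure at the saddle point? A stretched bond means something only beside its end of the path. For the bond that breaks, the path opens with C8-Br9 measuring 2.00 Å at the reactant end of the path and reaches C8-Br9 measuring 2.58 Å at the transition state. The forecast of 2.45 Å for C8-Br9 is 0.13 Å shorter than the calculated value and counts as a hit. The bond that forms has S7-C8 measuring 1.84 Å at the product end of the path as its end point, against S7-C8 measuring 2.52 Å at the transition state. As for this bond, the forecast of 2.45 Å for S7-C8 is 0.07 Å shorter than the calculated value and counts as a hit.

Lengths of a sulfur bond and a bromine bond still need a common scale, and the extent of change needs a definition: by bond order is meant the Wiberg bond order in the IAO basis, by charge the IAO charge, at B3LYP-D3(BJ)/ma-def2-SVP (with p functions on hydrogen). The optimised saddle point has an S7-C8 bond order of 0.36 at the transition state and a C8-Br9 bond order of 0.40. S7-C8 has covered 38% of the way to its product bond order, and C8-Br9 has covered 58% of the way to its product bond order. On average the two forming and breaking bonds stand at 48% of their change in bond order. Now the place of the saddle point on the path: the blind forecast that the transition state would be central holds: the saddle point is central.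

Where do the charges stand? A single value says little, and each atom needs its own starting value beside it. The sulfur end runs from 0.04 e on S7 at the reactant end of the path to 0.29 e on S7 at the transition state. The attacked carbon runs from -0.26 e on C8 at the reactant end of the path to -0.17 e on C8 at the transition state. The departing bromine runs from -0.10 e on Br9 at the reactant end of the path to -0.62 e on Br9 at the transition state.

That leaves the energies, and before any of them is read its terms have to be fixed: what follows is enthalpy at ωB97M-V/def2-TZVP on geometries from B3LYP-D3(BJ)/ma-def2-SVP (with p functions on hydrogen) in a conductor-like polarizable continuum model of acetonitrile wherever nothing else is named, with each barrier counted from the separated molecules; the geometries were optimised in that medium too. What does the whole step give, relaxed molecules against relaxed molecules? The calculation assigns it a -3.7 kcal/mol reaction energy in enthalpy between the separate, relaxed molecules of the two sides at ωB97M-V/def2-TZVP//B3LYP-D3(BJ)/ma-def2-SVP (with p functions on hydrogen) in a conductor-like polarizable continuum model of acetonitrile. And what does it cost to bring the two molecules into the arrangement of the saddle point? The electronic distortion energy of partner B at B3LYP-D3(BJ)/ma-def2-SVP (with p functions on hydrogen) in a conductor-like polarizable continuum model of acetonitrile, 19.9 kcal/mol, is larger than that of partner A, 0.5 kcal/mol. What do the two partners get back from meeting there? The answer is an electronic interaction energy of -13.0 kcal/mol between the two distorted partners at the transition state at B3LYP-D3(BJ)/ma-def2-SVP (with p functions on hydrogen) in a conductor-like polarizable continuum model of acetonitrile. How high is the barrier itself? One answer is a 7.5 kcal/mol barrier in electronic energy above the separated molecules at B3LYP-D3(BJ)/ma-def2-SVP (with p functions on hydrogen) in a conductor-like polarizable continuum model of acetonitrile. The figure that the question asks for is a 17.4 kcal/mol barrier in enthalpy above the separated molecules at ωB97M-V/def2-TZVP//B3LYP-D3(BJ)/ma-def2-SVP (with p functions on hydrogen) in a conductor-like polarizable continuum model of acetonitrile. The blind forecast of 19.0 kcal/mol for the barrier in enthalpy above the separated molecules at ωB97M-V/def2-TZVP//B3LYP-D3(BJ)/ma-def2-SVP (with p functions on hydrogen) in a conductor-like polarizable continuum model of acetonitrile lies 1.6 kcal/mol over the calculated value and counts as a hit.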